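`NC(=O)[CH:2]=[CH2:3].C1CC1[C:4](=[O:9])[O:7][OH:6]`

Start with what stays the same. Both reactions take the same alkene, `C=CC(N)=O`, and the same reacting unit: a carbon C4 with O9 double-bonded to it and O7 singly bonded, O7 linked on to O6, and O6 carrying H6. Here is the cyclopropyl reaction as drawn: `NC(=O)[CH:2]=[CH2:3].C1CC1[C:4](=[O:9])[O:7][OH:6]>>NC(=O)[C@@H:2]1[CH2:3][O:6]1.C1CC1[C:4]([OH:9])=[O:7]`. Read it and you can name the changes. C3-O6 and C2-O6 form, O6-O7 and O6-H6 break, and H6-O9 forms. In the same step O7-C4 rises to a double bond, and C4-O9 and C2-C3 each drop to a single bond.

So what is changed? Only the group on C4. The cyclopropyl partner is `[O:9]=[C:4]([O:7][OH:6])C1CC1`, and the 4-chlorophenyl partner is `[O:9]=[C:4]([O:7][OH:6])c1ccc(Cl)cc1`. Where does that group sit? C4 keeps all its neighbours as drawn, and it stands next to O7 and O9, the two oxygens that change partners. C3 and C2 belong to the other molecule.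

That leaves you two open questions. Does the barrier respond to this swap? And do the bonds at the transition state respond?

Take the barrier. Energies are given in electronic energy at ωB97M-V/def2-TZVP//B3LYP-D3(BJ)/def2-SVP in the gas phase and a barrier is counted from the separated molecules, unless something else is named. In the calculation, from the 4-chlorophenyl member to the cyclopropyl member the barrier in electronic energy above the separated molecules at ωB97M-V/def2-TZVP//B3LYP-D3(BJ)/def2-SVP in the gas phase goes up by 1.5 kcal/mol, from 24.8 kcal/mol to 26.3 kcal/mol.

Now the transition states, beginning beside the swapped group. Where is H6, on its way from O6 to O9? O6-H6 at the transition state of the 4-chlorophenyl member, 1.02 Å, is shorter than H6-O9, 1.57 Å, and O6-H6 at the transition state of the cyclopropyl member, 1.03 Å, is shorter than H6-O9, 1.56 Å.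

Before you ask how far each bond has come, a definition: by bond order is meant the Wiberg bond order in the IAO basis, at B3LYP-D3(BJ)/def2-SVP. How do the two bonds to H6 compare in progress? H6-O9 and O6-H6 are about equally far along at the transition state of the 4-chlorophenyl member, and at the transition state of the cyclopropyl member, H6-O9 and O6-H6 are about equally far along. What about O6-O7, the bond that starts at O7? At the transition state of the 4-chlorophenyl member, O6-O7 is further along than H6-O9, and O6-O7 is further along than H6-O9 at the transition state of the cyclopropyl member.

Now cross to the alkene, where C3 and C2 both take up O6. Which new bond is the tighter? C3-O6 at the transition state of the 4-chlorophenyl member, 1.96 Å, is shorter than C2-O6, 2.18 Å, and C2-O6 at the transition state of the cyclopropyl member, 2.18 Å, is longer than C3-O6, 1.93 Å. Set C3-O6 beside the bond that O6 gives up: C3-O6 is further along than O6-H6 at the transition state of the 4-chlorophenyl member, and C3-O6 is further along than O6-H6 at the transition state of the cyclopropyl member.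

Put the two members next to each other. The two members are about the same in the C2-O6 distance, the H6-O9 distance, the O6-H6 distance, the O6-O7 distance, the mean share of their change in bond order that the several forming and breaking bonds have made and the synchronicity, all at the transition state. And where on the path does the saddle point lie? The transition state is early in both members.

Where does the step end? The cyclopropyl member has a reaction energy for the cyclopropyl member of -50.0 kcal/mol in electronic energy between the separate, relaxed molecules of the two sides at ωB97M-V/def2-TZVP//B3LYP-D3(BJ)/def2-SVP in the gas phase. The 4-chlorophenyl member has a reaction energy for the 4-chlorophenyl member of -51.0 kcal/mol in electronic energy between the separate, relaxed molecules of the two sides at ωB97M-V/def2-TZVP//B3LYP-D3(BJ)/def2-SVP in the gas phase.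

Now look at the pair of barriers once more, computed with the method used for the geometries. The barrier in electronic energy above the separated molecules at B3LYP-D3(BJ)/def2-SVP in the gas phase for the 4-chlorophenyl member, 13.0 kcal/mol, and that for the cyclopropyl member, 13.7 kcal/mol, are about the same.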